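What could the forecaster see? It had the drawn structures and the list of bonds that change, with no number from any calculation, neither an energy nor a length. Those structures are the place to begin: `c12n(cnc1C)c(N(C(=O)C)C1=NNCC1)n[n:3]c2.C[CH2:1][Br:2]>>[n+:3]1([CH2:1]C)cc2n(c(N(C(=O)C)C3CCNN=3)n1)cnc2C.[Br-:2]`.

The drawing shows a halide displacement at carbon by the ring nitrogen of a pyridine-type ring.

The substrate is built on a six-membered ring fused to a five-membered ring. Two bonds change: N3-C1 forms and C1-Br2 breaks. C1 is the methylene carbon of the bromoethane. The product has an ethyl group on N3, a formal positive charge at that nitrogen, and a bromide ion beside it.

What can a reader of these structures say about the height of the barrier? The forecaster reasoned that two neutral partners giving a cation and an anion would make the step costly. It reasoned that the neighbouring ring nitrogen would lower the basicity of N3. It thought that a fused imidazole ring spreading the positive charge would partly offset this. It expected the methyl branch of the ethyl group to add a further penalty at the backside approach. It reasoned that bringing two separate molecules together would add a further free-energy cost.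

And the two bonds at the saddle point? The forecaster reasoned that the charge separation would need a strongly stretched C1-Br2 bond. It expected a fairly advanced N3-C1 bond for so weak a nucleophile.

Each of these claims needs a number before it can be judged. The neural network potential OrbMol v2 provided energies and geometries. Values are gas-phase free energy (low modes treated after Grimme, at 298 K and 1 atm), measured from the isolated molecules, if nothing else is said.

What is the barrier, then? The calculation assigns this step a barrier of 41.0 kcal/mol. The blind guess of 36.0 kcal/mol for the barrier lay 5.0 kcal/mol too low. The path began from one starting conformer.

Two further things have to be known about the saddle point: how charge is shared between the partners, and how much of each bond is present. The charges and the Wiberg bond orders come from GFN2-xTB. Has charge moved between the partners? The substrate has given up charge at the saddle point, and the bromoethane has taken up charge at the transition state. What of the bonds themselves? The saddle point shows a bond order of 0.38 for N3-C1 in the transition state and a bond order of 0.48 for C1-Br2.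

A bond order alone leaves the distances open, so the lengths must be asked for, one bond at a time. The breaking bond comes with two pictures to compare. The bromoethane has a C1-Br2 length of 1.95 Å in the path's first minimum. Beside that picture stands C1-Br2 measuring 2.53 Å at the saddle point. The guess of 2.52 Å for C1-Br2 turned out 0.01 Å too short.

The forming bond has its reference in the product, which shows N3-C1 measuring 1.48 Å at the path's end. The computed saddle point shows N3-C1 at 1.93 Å in the transition state. The guess of 2.05 Å for N3-C1 ended up 0.12 Å too long. The potential was fitted to ωB97M-V/def2-TZVPD.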